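`CC(=O)O[C:2]1=[C:9](C)[CH2:5][O:3][C:6](=O)[CH2:8]1>>CC(=O)O[C:2]([C:9](C)=[CH2:5])=[CH2:8].O=[C:6]=[O:3]`

`C[C:9]1=[C:2](c2ccco2)[CH2:8][C:6](=O)[O:3][CH2:5]1>>C[C:9]([C:2](c1ccco1)=[CH2:8])=[CH2:5].O=[C:6]=[O:3]`

Taken from left to right as drawn, the one reaction is a retro-hetero-Diels-Alder loss of carbon dioxide from a 3,6-dihydro-2-pyranone to a diene and so is the other.

One group on C2 is all that separates the two drawings: the acetoxy member carries an acetoxy group there, joined through its oxygen, and the 2-furyl member carries a furan ring, joined through a ring carbon. On the left-hand side of each reaction stands a single molecule with one six-membered ring, a cyclic ester. On the right-hand side stand two molecules, an open-chain diene and carbon dioxide. The carbon dioxide holds C6 and O3; the diene holds the chain C8, C2, C9, C5. In both members, C8-C6 breaks and C5-O3 breaks, so the ring is open. No new link joins atoms that were apart on the left-hand side. C8-C2 rises to a double bond, C9-C5 rises to a double bond, and O3-C6 rises to a double bond. C2-C9 drops to a single bond. The changed group sits on C2 on both sides. C2 is itself an atom whose bonds change, to C8 and to C9, and it stands next to C8, one end of the broken C8-C6 bond. On the right-hand side the group sits on an inner carbon of the diene, with the methylene end C8 beside it.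

Both reaction energies are defined alike: the difference between the separate, relaxed molecules of the two sides, with the left-hand side subtracted; reactants and products keep the structures optimised at B3LYP-D3(BJ)/def2-SVP, where their harmonic frequencies are computed as well; the four reaction energies are computed at B3LYP-D3(BJ)/def2-SVP for the gas phase; two reaction energies within 1.0 kcal/mol of each other are too close to call; otherwise the more negative one is named as the lower; in the free energies the temperature is 298.15 K and each molecule is an ideal gas at 1 atm; one molecule ends as two in both reactions: translation and rotation are gained at the cost of vibration, a gain of entropy that the free energy counts and the electronic energy does not.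

In electronic energy the acetoxy member shows a reaction energy of 4.3 kcal/mol, the 2-furyl member one of 6.3 kcal/mol; the two differ by 2.0 kcal/mol, with the acetoxy member the lower.

The reaction energies in free energy are -9.9 kcal/mol (the acetoxy member) and -8.1 kcal/mol (the 2-furyl member); the difference comes to 1.8 kcal/mol, and the lower value belongs to the acetoxy member.

Subtracting the acetoxy member's reaction energy from the 2-furyl member's gives the energy of a formal exchange: the 2-furyl member's reaction forwards, the acetoxy member's backwards.

The shifts from electronic energy to free energy are -14.2 kcal/mol (the acetoxy member) and -14.4 kcal/mol (the 2-furyl member): the difference goes from +2.0 kcal/mol to +1.8 kcal/mol, a change of 0.2 kcal/mol.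

For this class the count runs over 300 pairs, which draw on 247 reactions: this change of the kind of energy shifts a reaction energy by 14.4 kcal/mol and the difference within a pair by 0.5 kcal/mol, median sizes; in eight pairs out of ten the difference changes by at most 1.2 kcal/mol; 215 pairs can be ranked in electronic energy, and in free energy the ranking is unchanged in 176, reversed in 1 and lost, as too close, in 38; this pair is part of that count.

Looking ahead to the next pair of this class, take the difference in free energy to be its value in electronic energy: within 1.2 kcal/mol of that value eight times out of ten; in 176 of the 215 ranked pairs the lower member stays the same; for a single reaction energy the median shift is 14.4 kcal/mol, two times the difference's 0.5 kcal/mol or more; whether the harmonic treatment is right in itself, these counts do not say.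

For this pair the rule is off by 0.2 kcal/mol, a miss within the 1.2 kcal/mol that covers eight pairs in ten; the ranking is the same both times: the acetoxy member lies lower in electronic energy and in free energy.

How often such an estimate holds was counted on some computed cases of the class; for further cases it may hold less often.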